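Student: How do I read this ring closure from its structures, and what can I take from its barrier?

Tutor: Begin with the groups on the reacting atoms in `FC(F)(F)[C:3](/[CH:9]=[CH:6]\[CH:1]=[CH2:10])=[C:7]=[O:4]>>FC(F)(F)[C:3]1=[CH:9][CH:6]=[CH:1][CH2:10][C:7]1=[O:4]`: the trifluoromethyl group sits on C3, which is doubly bonded to the ketene carbon C7, and C7 in turn carries O4.

As drawn, from left to right, this step is a six-electron ring closure of a dienylketene to a cyclohexa-2,4-dienone.

Now take the reactant along its chain. C7 bears no hydrogen; its two neighbours are C3 and O4, each joined to it by a double bond. Besides the trifluoromethyl group, C3 bears C9, and that bond is drawn single. C9 and C6 each carry one hydrogen and share a double bond, with C3 and C1 drawn cis across it. C6 is joined to C1 by a single bond. C1 carries one hydrogen and is doubly bonded to C10, the methylene end of the chain, which carries two hydrogens. Count from C7 through C3, C9, C6 and C1 to C10: six carbons in an open chain, with C7 and C10 at its two ends.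

One new bond forms, and it joins those two ends: C7-C10 forms. No bond breaks. The other changes are changes of order along the chain. C3-C9 rises to a double bond, and so does C6-C1. C9-C6 drops to a single bond. C1-C10 drops to a single bond, and C7-C3 does too. C7-O4 is drawn as a double bond on both sides of the arrow.

New in the product `[O:4]=[C:7]1[CH2:10][CH:1]=[CH:6][CH:9]=[C:3]1C(F)(F)F` is a six-membered carbon ring, closed by C7-C10: C7 is now a ring ketone carbon, C10 is a ring methylene, and the trifluoromethyl group stands on the ring carbon C3, next to the carbonyl.

B3LYP-D3(BJ)/def2-SVP for energies, geometries and harmonic frequencies alike, an ideal gas at 298.15 K and 1 atm; in this class one molecule passes through the saddle point, and barriers count from the reactant at its lowest located minimum.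

Added here are the changes in zero-point energy and thermal enthalpy and the entropy term, which is minus the temperature times the change in entropy.

A correction of +1.0 kcal/mol leads from 9.9 kcal/mol in electronic energy to 10.9 kcal/mol in free energy.

The entropy term alone comes to +2.0 kcal/mol: a single molecule keeps its translation and nearly all its rotation on the way to the saddle point.

Over 66 counted reactions of the class: a median of +1.3 kcal/mol, +0.7 kcal/mol to +2.1 kcal/mol for four in five; here it lies inside that range.

What to try on a further reaction of the class: add 1.3 kcal/mol, allow a margin of 0.8 kcal/mol; at least four cases in five stayed inside that.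

This reaction's own sum, 11.2 kcal/mol, misses the computed 10.9 kcal/mol by 0.3 kcal/mol: inside the margin.

How often such an estimate holds was counted on some computed cases of the class; for further cases it may hold less often.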